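Before anything is claimed, the drawing has to be read: `c1coc([N+:9]#[C-:2])c1.CS[c:3]1[n:7][n:4][c:8](SC)[n:6][n:1]1>>CS[C@@:3]12[C:2](=[N:9]c3ccco3)[C@@:8](SC)([N:4]=[N:7]1)[N:6]=[N:1]2`. On seeing it, the forecaster thought that the isocyanide carbon C2 would act as a nucleophile through its lone pair and as an acceptor through an empty orbital. The step drawn here, read from left to right, is a [4+1] cycloaddition of an isocyanide to a 1,2,4,5-tetrazine. Partner A is `[C-:2]#[N+:9]c1ccco1`, which bears C2 and N9, and partner B is `CS[c:3]1[n:7][n:4][c:8](SC)[n:6][n:1]1`, which bears N1, C3, N4, N6, N7 and C8. The drawing fixes what must change: C2-C3 and C2-C8 form, C2-N9 drops from a triple to a double bond, and the six-membered ring of partner B becomes a bicyclic skeleton. A methylthio group stands on each of C3 and C8, and a furyl group stands on N9.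

What would set the height of the barrier? The forecaster reasoned that the tetrazine would offer a low empty orbital with large coefficients on C3 and C8. It argued that donation from the lone pair of C2 into that orbital would carry the interaction. The methylthio groups should raise that orbital and weaken the interaction, and that should push the barrier up. The furyl group was thought to add slightly to the nucleophilic character of C2, and the forecaster judged this effect secondary. The forecaster concluded with a figure for the barrier.

What would the two new bonds look like? The forecaster argued, mistakenly, that one carbon with one lone pair could not form two bonds symmetrically, though such a carbon does so in some cheletropic additions. On that premise, the lone pair should engage one ring carbon while the empty orbital only begins to accept from the other. One forming bond should therefore be clearly shorter than the other. The forecaster assumed that C2-C3 would be the shorter one, since it judged the two ring carbons equivalent. It inferred a length for each bond on these lines. The forecaster reasoned that the loss of the intact ring would be balanced by two strong new bonds, and it concluded that the transition state would be central.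

Each claim now needs its number, and each number needs a convention: unless something else is named, barriers are counted from the complex of the two partners and given in electronic energy, in the gas phase, at ωB97X-D/def2-TZVP//B3LYP-D3(BJ)/def2-SVP. Is there a saddle point on the way to the product at all? The calculation locates one with a single imaginary frequency of 326i cm-1, and the path runs in one stage.

How high does that saddle point stand? On the geometries optimised at B3LYP-D3(BJ)/def2-SVP, the saddle point's and those of the minima on both sides, the barrier in electronic energy above the complex of the two partners in the gas phase comes to 25.6 kcal/mol at B3LYP-D3(BJ)/def2-SVP, 24.7 kcal/mol at B3LYP-D3(BJ)/6-31G(d), 27.3 kcal/mol at M06-2X/def2-TZVP, 26.5 kcal/mol at ωB97X-D/def2-SVP and 27.5 kcal/mol at ωB97X-D/def2-TZVP. The blind forecast of 22.0 kcal/mol for the barrier in electronic energy above the complex of the two partners at ωB97X-D/def2-TZVP//B3LYP-D3(BJ)/def2-SVP in the gas phase came out 5.5 kcal/mol too low.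

What lies beyond the saddle point? Next comes a reaction energy of 4.8 kcal/mol in electronic energy between the minima at the two ends of the path at ωB97X-D/def2-TZVP//B3LYP-D3(BJ)/def2-SVP in the gas phase.

Which partner has to change its shape for the climb? The electronic distortion energy of partner A at B3LYP-D3(BJ)/def2-SVP in the gas phase, 1.3 kcal/mol, is smaller than that of partner B, 29.2 kcal/mol. Set against that cost is an electronic interaction energy of -15.3 kcal/mol between the two distorted partners at the transition state at B3LYP-D3(BJ)/def2-SVP in the gas phase. Which pair of frontier orbitals lies closer? The gap from the HOMO of partner A to the LUMO of partner B at B3LYP-D3(BJ)/def2-SVP, 3.9 eV, is smaller than the gap from the HOMO of partner B to the LUMO of partner A at B3LYP-D3(BJ)/def2-SVP, 5.1 eV.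

How close have the reacting carbons come? The optimised structure has a C2-C3 distance of 1.92 Å at the transition state. The forecast of 2.15 Å for C2-C3 came out 0.23 Å too long. The same question goes to the second bond, with a C2-C8 distance of 2.15 Å. The forecast of 2.50 Å for C2-C8 came out 0.35 Å too long. For scale, the bicyclic product has a C2-C3 distance of 1.58 Å at the product end of the path and a C2-C8 distance of 1.56 Å.

Bond orders are Wiberg bond orders in the IAO basis and charges are IAO charges, at B3LYP-D3(BJ)/def2-SVP. Does charge pass between the partners? Partner A has given up 0.17 e of charge at the transition state, and partner B has taken up 0.17 e of charge at the transition state.

The ring has to be checked as well. In the drawn product N1-N6 and N4-N7 are double bonds, while C3-N1, C3-N7, N6-C8 and C8-N4 are single bonds. Across the ring the calculation has a bond order of 1.61 for N1-N6 at the transition state and a bond order of 1.60 for N4-N7. On the C3 side stand a bond order of 1.15 for C3-N1 and a bond order of 1.15 for C3-N7. On the C8 side stand a bond order of 1.19 for N6-C8 and a bond order of 1.19 for C8-N4.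

What does the motion over the saddle point look like? C2-C3 makes up 78% of the stretching of the two forming bonds in the imaginary mode, and C2-C8 makes up 22% of the stretching of the two forming bonds in the imaginary mode.

How far have the forming bonds come? The bond order of C2-C3 at the transition state, 0.45, is larger than that of C2-C8, 0.31. C2-C3 has made 54% of its change in bond order at the transition state, and C2-C8 has made 36% of its change in bond order. C2-C3 is further along than C2-C8 at the transition state. The two forming bonds have made 45% of their change in bond order on average at the transition state.

Where on the path does the saddle point stand? The blind forecast that the transition state would be central holds: the saddle point is central.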